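Both paths start from the same pair, `[CH:4]#[N+:6][CH2-:3]` and `C[C:5]([N+](=O)[O-])=[CH2:2]`. In the three-atom partner, N6 stands between a methine carbon, C4, and a methylene carbon, C3, which is drawn with the negative formal charge. In the alkene, C5 bears the methyl group and the nitro group, while C2 is an unsubstituted methylene end. A five-membered ring results either way, and the fork lies in which end of one partner meets which end of the other.

On path 2, written `[CH:4]#[N+:6][CH2-:3].C[C:5]([N+](=O)[O-])=[CH2:2]>>C[C@:5]1([N+](=O)[O-])[CH:4]=[N:6][CH2:3][CH2:2]1`, the bonds C4-C5 and C3-C2 form, and the product `C[C@]1([N+](=O)[O-])C=NCC1` has the nitro-bearing carbon next to the imine carbon. On path 1, written `[CH:4]#[N+:6][CH2-:3].C[C:5]([N+](=O)[O-])=[CH2:2]>>C[C@:5]1([N+](=O)[O-])[CH2:3][N:6]=[CH:4][CH2:2]1`, the bonds C4-C2 and C3-C5 form, and in `C[C@@]1([N+](=O)[O-])CC=NC1` the nitro-bearing carbon stands between two methylene groups.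

The forecaster reasoned that the occupied orbital of the three-atom partner and the empty orbital of the nitroalkene would steer the addition. It reasoned that the empty orbital would be concentrated on C2, and that C5 would be the poorer site for the stronger of the new bonds. The forecaster pictured the three-atom partner as bent, with C4 expected to carry the greater share of the nucleophilic orbital. The pairing of C4 with C2 should then join the most nucleophilic carbon to the most electrophilic one, while the pairing of C4 with C5 would bring C4 against the methyl and nitro groups. The forecaster expected that path 1 would have the lower barrier, with a definite gap between the two.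

For the energies, the level is ωB97M-V/def2-TZVP//B3LYP-D3(BJ)/def2-SVP in the gas phase and the energies are given in electronic energy, unless something else is named; a barrier is counted from the separated molecules. On the ordering of the two barriers, the blind forecast that path 1 would have the lower barrier holds: the barrier in electronic energy above the separated molecules at ωB97M-V/def2-TZVP//B3LYP-D3(BJ)/def2-SVP in the gas phase on path 2, 2.2 kcal/mol, is higher than that on path 1, 0.8 kcal/mol. The blind forecast of 3.0 kcal/mol for the gap by which path 1 would lie below the other, both barriers taken in electronic energy above the separated molecules at ωB97M-V/def2-TZVP//B3LYP-D3(BJ)/def2-SVP in the gas phase, came out 1.6 kcal/mol too large, which counts as a hit.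

The geometries of the two saddle points come next, path 2 to begin with. The optimised structure has lengths of 2.48 Å for C4-C5 and 2.38 Å for C3-C2 at the transition state of path 2. Within this structure, C4-C5 at the transition state of path 2, 2.48 Å, is longer than C3-C2, 2.38 Å. Turning to path 1, the saddle point shows lengths of 2.26 Å for C4-C2 and 2.76 Å for C3-C5 at the transition state of path 1. Here C3-C5 at the transition state of path 1, 2.76 Å, is longer than C4-C2, 2.26 Å. As to the position along the reaction coordinate, the transition state is early in both paths.

The charges can be set side by side as well, and the bond orders are of Wiberg's kind, in the IAO basis and the charges are IAO charges, at B3LYP-D3(BJ)/def2-SVP. On the three-atom partner, the two paths are about the same in the charge on C4 and the charge on C3, all at the transition state. The alkene carbons are where the two structures can be told apart. Path 2 carries a charge of 0.04 e on C5 at the transition state of path 2 and a charge of -0.30 e on C2. Path 1 carries a charge of 0.00 e on C5 at the transition state of path 1 and a charge of -0.25 e on C2.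

What lies beyond the saddle points is given by the reaction energies: the reaction energy in electronic energy between the separate, relaxed molecules of the two sides at ωB97M-V/def2-TZVP//B3LYP-D3(BJ)/def2-SVP in the gas phase on path 2, -75.9 kcal/mol, is higher than that on path 1, -77.6 kcal/mol. The barriers can also be read at the level of the geometries themselves, where the barrier in electronic energy above the separated molecules at B3LYP-D3(BJ)/def2-SVP in the gas phase on path 1, -2.8 kcal/mol, is lower than that on path 2, -0.7 kcal/mol.

Back at the level of the principal energies, the barrier in electronic energy above the separated molecules at ωB97M-V/def2-TZVP//B3LYP-D3(BJ)/def2-SVP in the gas phase of path 2 lies 1.4 kcal/mol above that of path 1. In the calculation, path 1 is favoured over path 2, of the paths computed.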